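Student: What happens in this step, and how much does its barrier depend on the kind of calculation, when I have to allow for that on a next step of its class?

Tutor: Start with the groups on and next to the reacting atoms, which you can read straight off the drawing: `C/[N+:4]([CH2-:9])=[CH:7]/C#N.N#CC[CH:6]=[CH2:5]>>C[N:4]1[CH2:9][C@@H:6](CC#N)[CH2:5][C@H:7]1C#N`. As drawn, from left to right, this step is a 1,3-dipolar cycloaddition of an azomethine ylide to an alkene.

The ylide `[CH2-:9]/[N+:4](C)=[CH:7]\C#N` is a chain of three atoms, C9, N4 and C7. The middle atom, N4, carries a formal positive charge and a methyl group, and a double bond joins it to C7. C9 is a methylene end that carries the formal negative charge and no other group. C7 bears one hydrogen and a cyano group, so that cyano group sits directly on a reacting atom.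

The alkene `[CH2:5]=[CH:6]CC#N` has its double bond between C5 and C6. C5 is a methylene end with two hydrogens. C6 bears one hydrogen and a methylene group, and that methylene carries the second cyano group, one carbon away from the reacting atom.

Two bonds form in this step. The new bond C7-C5 links the cyano-bearing carbon of the ylide to the methylene end of the alkene, and the new bond C9-C6 links the methylene end of the ylide to the substituted carbon of the alkene. C5-C6 drops to a single bond, and so does N4-C7.

The product `C[N:4]1[CH2:9][C@@H:6](CC#N)[CH2:5][C@H:7]1C#N` holds a new five-membered ring of one nitrogen and four carbons. In it, N4 carries its methyl group and no formal charge, C7 and C6 are stereocentres that hold their groups and one hydrogen each, and C5 and C9 are methylene groups.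

Counted from the complex of the two partners: electronic energies, gas phase, geometries from B3LYP-D3(BJ)/def2-SVP throughout. Counted from the separated molecules this step's barrier at B3LYP/def2-SVP is 7.4 kcal/mol: the two first bind to a complex 1.9 kcal/mol below them, and it is from that complex that the climb to the saddle point starts; so the barriers here count from it. Keep basis-set superposition in mind: with a double-zeta basis, partners that sit close use each other's basis functions, so the complex and the saddle point both come out a few kcal/mol too low relative to the separated molecules. At B3LYP/def2-SVP this step's barrier is 9.3 kcal/mol, at B3LYP-D3(BJ)/def2-SVP 6.3 kcal/mol: a move by -3.0 kcal/mol. In its class, 308 steps computed alike, the same change comes to -2.1 kcal/mol in the median and to between -3.2 kcal/mol and -1.3 kcal/mol in eight of ten: this step lies inside that span. The barrier at B3LYP/def2-SVP with the class's median added came within 1.1 kcal/mol of the barrier at B3LYP-D3(BJ)/def2-SVP in eight of ten or more of these steps: allow for as much on a next step of the class. On this step itself 9.3 kcal/mol with the median added gives 7.2 kcal/mol, 0.9 kcal/mol from the 6.3 kcal/mol at B3LYP-D3(BJ)/def2-SVP: within that allowance; without the median added the miss is 3.0 kcal/mol; this step is one of the 308 steps counted.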